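`CO/[C:3](=[CH:2]\CCCC[CH:9]=[CH2:7])[CH:6]=[CH2:5]`

What is "the barrier" of the step below, and which numbers can be quoted for one and the same saddle point?

The two bonds that form are C2-C9 and C5-C7, in the reaction `CO/[C:3](=[CH:2]\CCCC[CH:9]=[CH2:7])[CH:6]=[CH2:5]>>CO[C:3]1=[CH:6][CH2:5][CH2:7][C@H:9]2CCCC[C@@H:2]21`. The reactant is an open chain. C2 and C3 share one double bond, C6 and C5 share a second, and C3-C6 joins the two; C3 also bears the methoxy group. C9 and C7 share a third double bond, and four methylene groups link C2 to C9. Along the step, C2-C3, C6-C5 and C9-C7 each drop to a single bond, and C3-C6 rises to a double bond. The product holds two six-membered rings that share one bond, with the methoxy group on a ring double bond.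

The step drawn here, read from left to right, is an intramolecular Diels-Alder reaction.

The saddle point of this step has the trans shape: the two rings meet at C2-C9, and the two atoms on those carbons that lie in neither ring are on opposite sides of that bond, so the ring fusion is trans.

Three things are open. How high does the saddle point stand? From which starting point is that height counted? And what becomes of the figure when the same geometries are taken to other levels?

The level is ωB97M-V/def2-TZVP//B3LYP-D3(BJ)/def2-SVP in the gas phase, the energies are given in electronic energy and a barrier is counted from the reactant at its lowest located minimum, unless something else is named. The calculation gives this saddle point a barrier of 25.9 kcal/mol above the reactant at its lowest located minimum, in electronic energy at ωB97M-V/def2-TZVP//B3LYP-D3(BJ)/def2-SVP in the gas phase.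

Now the starting point. The reactant is one molecule, so there are no separated partners and no complex to count from. The path of the step, however, begins at a minimum of its own, and that minimum is a second place to start. The optimised path shows a barrier of 19.3 kcal/mol above the minimum at the reactant end of the path, in electronic energy at ωB97M-V/def2-TZVP//B3LYP-D3(BJ)/def2-SVP in the gas phase.

Now the level. The geometries stay fixed, and only the energy evaluated on them changes. With the saddle point and the minima on both sides kept as optimised at B3LYP-D3(BJ)/def2-SVP, the barrier in electronic energy above the reactant at its lowest located minimum in the gas phase comes to 19.8 kcal/mol at B3LYP-D3(BJ)/def2-SVP, 23.5 kcal/mol at M06-2X/6-31G(d), 24.0 kcal/mol at ωB97X-D/def2-SVP, 26.8 kcal/mol at ωB97X-D/def2-TZVP and 25.9 kcal/mol at ωB97M-V/def2-TZVP.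

How far does each of the other levels stand from the level of the geometries? Three comparisons answer that. With B3LYP-D3(BJ)/def2-SVP as the reference, M06-2X/6-31G(d)//B3LYP-D3(BJ)/def2-SVP gives a barrier, counted from the reactant at its lowest located minimum, that is 3.7 kcal/mol higher, in electronic energy in the gas phase. Next, with B3LYP-D3(BJ)/def2-SVP as the reference, ωB97X-D/def2-SVP//B3LYP-D3(BJ)/def2-SVP gives a barrier, counted from the reactant at its lowest located minimum, that is 4.2 kcal/mol higher, in electronic energy in the gas phase. Last, with B3LYP-D3(BJ)/def2-SVP as the reference, ωB97X-D/def2-TZVP//B3LYP-D3(BJ)/def2-SVP gives a barrier, counted from the reactant at its lowest located minimum, that is 7.0 kcal/mol higher, in electronic energy in the gas phase.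

What remains is where the step leads. The ring closure has a reaction energy that comes to -48.8 kcal/mol between the minima at the two ends of the path, in electronic energy at ωB97M-V/def2-TZVP//B3LYP-D3(BJ)/def2-SVP in the gas phase. The same path shows a reaction energy that comes to -46.7 kcal/mol between the minima at the two ends of the path, in electronic energy at B3LYP-D3(BJ)/def2-SVP in the gas phase.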